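I start from the drawing: `N#CC[N:6]=[N+:5]=[N-:4].CN(C)C(=O)[CH:2]=[C:7](C)C>>CN(C)C(=O)[C@H:2]1[N:4]=[N:5][N:6](CC#N)[C:7]1(C)C`. I take the azide `N#CC[N:6]=[N+:5]=[N-:4]`. N6 carries a methylene group, and that methylene carries the cyano group. N5 stands in the middle with a formal plus charge. N4 is the terminal nitrogen, with a formal minus charge and no substituent.

Now the alkene `C[C:7](C)=[CH:2]C(=O)N(C)C`. C2 carries one hydrogen and the dimethylamide group, joined through its carbonyl carbon. C7 carries two methyl groups and no hydrogen.

The product `CN(C)C(=O)[C@H:2]1[N:4]=[N:5][N:6](CC#N)[C:7]1(C)C` tells me what links to what. N6 is bonded to C7, and N4 is bonded to C2. Two bonds form, then: N6-C7 and N4-C2. C2, N4, N5, N6 and C7 close into a ring of five atoms. C7-C2 drops to a single bond. N6-N5 drops to a single bond. The formal charges on N5 and N4 are gone in the drawn product. C7 now holds N6, C2 and the two methyl groups. C2 holds N4, C7, the amide carbonyl carbon and its hydrogen, and the drawing marks it as a stereocentre. The cyano group and the dimethylamide group stay as drawn on both sides.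

The step drawn here, read from left to right, is a 1,3-dipolar cycloaddition of an azide to an alkene.

I need my terms fixed before I go on. The level is B3LYP-D3(BJ)/def2-SVP in the gas phase, the energies are given in electronic energy and a barrier is counted from the complex of the two partners, unless something else is named. The bond orders are of Wiberg's kind, in the IAO basis. I walk the path from the reactant end.

Where does the transition state lie? The transition state is reached at 42% of the stretch of the path in which the bonds change. How far have the bond changes come there? Judged by how far the bond changes have come at the transition state, 34% on average (under 40% early, over 60% late), the transition state is early; the per cent of the stretch says where it lies on the way, which is another measure. I put my eye on N6-C7 and N4-C2 at that place: at 42% of the stretch of the path in which the bonds change, the electronic energy at B3LYP-D3(BJ)/def2-SVP in the gas phase is 18.6 kcal/mol above the complex of the two partners, with N6-C7 at 2.16 Å (bond order 0.30), N4-C2 at 2.18 Å (0.34).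

How high is the barrier? The calculation gives a barrier of 18.6 kcal/mol at B3LYP-D3(BJ)/def2-SVP in the gas phase, in electronic energy, above the complex of the two partners. Beside it stands a barrier of 23.1 kcal/mol at ωB97M-V/def2-TZVP//B3LYP-D3(BJ)/def2-SVP in the gas phase, in electronic energy, above the complex of the two partners.

Along the path the bonds change in one stage. Next I look at N6-C7 and N4-C2 again: at 99% of the stretch of the path in which the bonds change, the electronic energy at B3LYP-D3(BJ)/def2-SVP in the gas phase is 11.7 kcal/mol below the complex of the two partners, with N6-C7 at 1.60 Å (bond order 0.86), N4-C2 at 1.57 Å (0.93). The point at 99% of that stretch is not the path's end: its energy stands 7.4 kcal/mol above the minimum at the product end of the path. The step comes with a -19.1 kcal/mol reaction energy at B3LYP-D3(BJ)/def2-SVP in the gas phase, in electronic energy, between the minima at the two ends of the path.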